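Here are two molecules, and you are going to watch them meet in two ways: the sulfine `C/[C:2](C(=O)C(F)(F)F)=[S+:3]\[O-:5]` and the alkyne `C[C:9]#[C:1]CO`. What do you see on the sulfine? C2 carries a methyl group and a trifluoroacetyl group and is double-bonded to S3, and S3, with a formal positive charge, holds O5, with a formal negative charge. On the alkyne, C9 carries a methyl group, C1 carries a hydroxymethyl group, and a triple bond joins C9 and C1. The two ends of the sulfine, C2 and O5, each take one alkyne carbon. There are two ways to pair them, and that is the whole fork.

Take path 1, which joins C2 to C9 and O5 to C1: `C/[C:2](C(=O)C(F)(F)F)=[S+:3]\[O-:5].C[C:9]#[C:1]CO>>C[C@@:2]1(C(=O)C(F)(F)F)[S:3][O:5][C:1](CO)=[C:9]1C`. Path 1: this sulfine has two forms, and this step starts from the one with the larger group on carbon across from the oxygen; its barrier and reaction energy count from that form alone. Read the drawing: C2-C9 and O5-C1 form, C2-S3 drops to a single bond, and the triple bond C9-C1 becomes a double bond. C2, S3, O5, C1 and C9 now stand in a ring of five atoms, with the methyl-bearing C9 next to C2.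

Now path 2, which joins C2 to C1 and O5 to C9: `C/[C:2](C(=O)C(F)(F)F)=[S+:3]\[O-:5].C[C:9]#[C:1]CO>>C[C@:2]1(C(=O)C(F)(F)F)[S:3][O:5][C:9](C)=[C:1]1CO`. Path 2: this sulfine has two forms, and this step starts from the one with the larger group on carbon across from the oxygen; its barrier and reaction energy count from that form alone. Here C2-C1 and O5-C9 form, and the ring again holds five atoms. This time C1, with its hydroxymethyl group, stands next to C2, and C9, with its methyl group, stands next to O5.

Three questions stand open. What do the new bonds look like at each transition state? Which path has the lower barrier, and by how much? And how do the two reaction energies compare?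

Go to the transition states. On both paths the reacting atoms form a ring of five atoms, and the shape is s-cis: the non-reacting carbonyl group on C2 has its oxygen on the same side of its bond to C2 as the double bond C2-S3. You also need a measure for the bonds: the bond orders are of Wiberg's kind, in the IAO basis, at B3LYP-D3(BJ)/def2-SVP.

Begin with the pairing of C2 to C9. The optimised structure has lengths of 2.08 Å for C2-C9 and 2.27 Å for O5-C1 at the transition state of path 1. How far have these two bonds come? C2-C9 has made 43% of its change in bond order, and O5-C1 has made 26% of its change in bond order.

Turn to the other pairing, where the optimised structure has lengths of 2.19 Å for C2-C1 and 2.16 Å for O5-C9 at the transition state of path 2. And how far have these two come? C2-C1 has made 35% of its change in bond order, and O5-C9 has made 27% of its change in bond order.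

You can now ask how high each barrier stands. The level is ωB97M-V/def2-TZVP//B3LYP-D3(BJ)/def2-SVP in the gas phase, the energies are given in electronic energy and a barrier is counted from the separated molecules, unless something else is named. Set the two saddle points side by side in the calculation: from path 1 to path 2 the barrier in electronic energy above the separated molecules at ωB97M-V/def2-TZVP//B3LYP-D3(BJ)/def2-SVP in the gas phase goes up by 2.0 kcal/mol, from 21.7 kcal/mol to 23.7 kcal/mol. Path 1 is favoured over path 2, of the paths computed.

How do the two transition states compare? Where do they stand along their paths? The transition state is early in both paths. Which new bond has come further on path 1? At the transition state of path 1, C2-C9 is further along than O5-C1.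

For the products, the reaction energy in electronic energy between the separate, relaxed molecules of the two sides at ωB97M-V/def2-TZVP//B3LYP-D3(BJ)/def2-SVP in the gas phase on path 1, -50.1 kcal/mol, is higher than that on path 2, -54.7 kcal/mol. Now set a second pair of barriers beside the first: the barrier in electronic energy above the separated molecules at B3LYP-D3(BJ)/def2-SVP in the gas phase on path 2, 13.4 kcal/mol, is higher than that on path 1, 9.8 kcal/mol.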